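The case under discussion is `Cl[C:7]1=[C:8](C2CCC2)[CH2:2][C:1](=[O:3])[CH2:9]1>>[O+:3]#[C-:1].Cl[C:7](=[CH2:9])[C:8](C1CCC1)=[CH2:2]`. What the drawing shows first is where the substituents stand. Chlorine sits on C7 and a cyclobutyl group on C8, the two carbons of the ring double bond. The carbonyl carbon C1 carries neither group and is flanked by the two methylene carbons C2 and C9. The ketone is a five-membered ring. Two bonds break, C9-C1 and C2-C1, and C1 leaves with O3 as carbon monoxide. C9-C7 rises to a double bond, C8-C2 rises to a double bond, and C7-C8 drops to a single bond, which leaves C2 and C9 as the methylene ends of a diene.

The step drawn here, read from left to right, is a cheletropic loss of carbon monoxide from a cyclic ketone to a diene.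

The forecaster judged the electronic influence of both substituents to be modest, since neither group sat at a breaking bond. The forecaster reasoned that the two carbon-carbon bonds lost would be paid for by a strong carbon-oxygen triple bond and a new pi bond. The forecaster concluded that the step should be uphill in electronic energy. The forecaster expected a barrier above ordinary pericyclic values but below that of a pure bond homolysis.

As to the energies, what follows is electronic energy at ωB97M-V/def2-TZVP on geometries from B3LYP-D3(BJ)/def2-SVP in the gas phase wherever nothing else is named, with each barrier counted from the reactant at its lowest located minimum. For this saddle point the calculation gives a barrier in electronic energy above the reactant at its lowest located minimum at ωB97M-V/def2-TZVP//B3LYP-D3(BJ)/def2-SVP in the gas phase that comes to 57.7 kcal/mol. On the height of the climb, the blind forecast of 46.0 kcal/mol for the barrier in electronic energy above the reactant at its lowest located minimum at ωB97M-V/def2-TZVP//B3LYP-D3(BJ)/def2-SVP in the gas phase was 11.7 kcal/mol too low.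

Zero-point energy is the vibrational energy that a molecule keeps even in its lowest vibrational state. Its inclusion yields a barrier in electronic energy with zero-point energy above the reactant at its lowest located minimum at ωB97M-V/def2-TZVP//B3LYP-D3(BJ)/def2-SVP in the gas phase that comes to 55.2 kcal/mol. Next in the series stands a barrier in enthalpy above the reactant at its lowest located minimum at ωB97M-V/def2-TZVP//B3LYP-D3(BJ)/def2-SVP in the gas phase that comes to 55.5 kcal/mol. The series continues with a barrier in free energy (harmonic, 1 atm) above the reactant at its lowest located minimum at ωB97M-V/def2-TZVP//B3LYP-D3(BJ)/def2-SVP in the gas phase that comes to 55.3 kcal/mol. The treatment of low modes comes next, with a barrier in free energy (low modes after Grimme, 1 atm) above the reactant at its lowest located minimum at ωB97M-V/def2-TZVP//B3LYP-D3(BJ)/def2-SVP in the gas phase that comes to 55.2 kcal/mol. Turning to the standard state, the calculation arrives at a barrier in free energy (harmonic, 1 M) above the reactant at its lowest located minimum at ωB97M-V/def2-TZVP//B3LYP-D3(BJ)/def2-SVP in the gas phase that comes to 55.3 kcal/mol. The final entry of the series is a barrier in free energy (low modes after Grimme, 1 M) above the reactant at its lowest located minimum at ωB97M-V/def2-TZVP//B3LYP-D3(BJ)/def2-SVP in the gas phase that comes to 55.2 kcal/mol.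

The same geometries can also be carried to other levels of theory. Side by side, the barrier in electronic energy above the reactant at its lowest located minimum in the gas phase, always with the saddle point and the minima on both sides as optimised at B3LYP-D3(BJ)/def2-SVP, comes to 55.5 kcal/mol at B3LYP-D3(BJ)/def2-SVP, 60.8 kcal/mol at ωB97X-D/6-311+G(d,p), 64.2 kcal/mol at ωB97X-D/def2-SVP and 57.7 kcal/mol at ωB97M-V/def2-TZVP. Set against B3LYP-D3(BJ)/def2-SVP, ωB97X-D/6-311+G(d,p)//B3LYP-D3(BJ)/def2-SVP raises the barrier, counted from the reactant at its lowest located minimum, by 5.3 kcal/mol, both in electronic energy in the gas phase. Set against B3LYP-D3(BJ)/def2-SVP, ωB97X-D/def2-SVP//B3LYP-D3(BJ)/def2-SVP raises the barrier, counted from the reactant at its lowest located minimum, by 8.7 kcal/mol, both in electronic energy in the gas phase.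

Continuum treatments of two solvents come last. Going from the gas phase to a conductor-like polarizable continuum model of toluene at B3LYP-D3(BJ)/def2-SVP, in electronic energy, raises the barrier, counted from the reactant at its lowest located minimum, by 1.2 kcal/mol. Going from the gas phase to the SMD (solvation model based on density) continuum model of toluene at B3LYP-D3(BJ)/def2-SVP, in electronic energy, raises the barrier, counted from the reactant at its lowest located minimum, by 3.4 kcal/mol. Going from the gas phase to a conductor-like polarizable continuum model of acetonitrile at B3LYP-D3(BJ)/def2-SVP, in electronic energy, raises the barrier, counted from the reactant at its lowest located minimum, by 2.2 kcal/mol. Going from the gas phase to the SMD (solvation model based on density) continuum model of acetonitrile at B3LYP-D3(BJ)/def2-SVP, in electronic energy, raises the barrier, counted from the reactant at its lowest located minimum, by 4.2 kcal/mol.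

There remains the question of where the step leads. The calculation places there a 24.6 kcal/mol reaction energy in electronic energy between the minima at the two ends of the path at ωB97M-V/def2-TZVP//B3LYP-D3(BJ)/def2-SVP in the gas phase. Beside it stands a 29.1 kcal/mol reaction energy in electronic energy between the minima at the two ends of the path at B3LYP-D3(BJ)/def2-SVP in the gas phase. The last entry is a 26.6 kcal/mol reaction energy in electronic energy between the separate, relaxed molecules of the two sides at ωB97M-V/def2-TZVP//B3LYP-D3(BJ)/def2-SVP in the gas phase. The blind forecast of 14.0 kcal/mol for the reaction energy in electronic energy between the separate, relaxed molecules of the two sides at ωB97M-V/def2-TZVP//B3LYP-D3(BJ)/def2-SVP in the gas phase was 12.6 kcal/mol too low.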